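`CC(=O)[C:1](=[CH2:8])[CH2:7][S:4][C:9]#[N:5]`

A: Start with C1, the middle carbon of the allyl frame, where the four reactants carry different groups. Right beside it sit the two reacting ends: C7, a methylene that bears S4 and through it the cyano group, and C8, the methylene end of the double bond.

B: Which four reactants are we talking about?

A: The acetyl member is `C=C(CSC#N)C(C)=O`, the trimethylsiloxy member `C=C(CSC#N)O[Si](C)(C)C`, the methoxycarbonyl member `C=C(CSC#N)C(=O)OC` and the methyl member `C=C(C)CSC#N`.

B: And what do they all do?

A: Take the methyl member as the model: `C[C:1](=[CH2:8])[CH2:7][S:4][C:9]#[N:5]>>C[C:1]([CH2:8][N:5]=[C:9]=[S:4])=[CH2:7]`. In each member N5-C8 forms and S4-C7 breaks. C1-C8 drops to a single bond, while C7-C1 rises to a double bond. C9-S4 also rises to a double bond, and N5-C9 drops from a triple to a double bond. The thiocyanate has become an isothiocyanate.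

B: What ring do the reacting atoms make?

A: At the transition state of each member they form a ring of six atoms: N5, C9, S4, C7, C1 and C8.

B: Where does the varied group stand relative to that ring?

A: It hangs on C1, the ring atom between C7 and C8. It is attached to neither N5 nor S4.

B: Can the members be grouped from the drawings?

A: Yes. The acetyl and methoxycarbonyl members both join a carbonyl carbon to C1. The trimethylsiloxy member joins an oxygen to C1. The methyl member joins a plain carbon with no other heavy atom on it.

B: What would one expect from these structures alone?

A: The forecaster pictured a transition state with a cation-like allyl fragment and a partly negative thiocyanate fragment. The forecaster reasoned that the oxygen lone pair of the trimethylsiloxy group would push electron density into that allyl fragment (probably a mistake, since the group sits on the middle carbon, where an allyl cation's lowest empty orbital has a node), and on that premise it expected that this member would have the lowest barrier. The methyl group should be a weak donor with little conjugation to lose, and that should place the methyl member next.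

B: And the two carbonyl groups?

A: The forecaster argued that their conjugation with the double bond would weaken at the transition state. It also expected that a carbonyl group would destabilize cationic character in the allyl fragment. Both effects should raise the barrier relative to methyl.

B: What would separate those two?

A: The ester should be the milder acceptor because its alkoxy oxygen would feed back into its carbonyl. The forecaster expected that the methoxycarbonyl member would lie below the acetyl member, and it expected that the ketone would give the highest barrier of the four.

B: Then let us have the energies.

A: Throughout, barriers are counted from the reactant at its lowest located minimum; unless something else is named they are given in electronic energy, in the gas phase, at ωB97M-V/def2-TZVP//B3LYP-D3(BJ)/def2-SVP.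

B: How high are the four barriers?

A: The blind forecast that the barriers would rise in the order the trimethylsiloxy member, the methyl member, the methoxycarbonyl member and the acetyl member does not hold: in rising order of the barrier in electronic energy above the reactant at its lowest located minimum at ωB97M-V/def2-TZVP//B3LYP-D3(BJ)/def2-SVP in the gas phase: the methoxycarbonyl member, 26.9 kcal/mol, and the methyl member, 27.4 kcal/mol, and the acetyl member, 27.5 kcal/mol, about the same; the trimethylsiloxy member, 29.6 kcal/mol.

B: How wide is the spread?

A: The calculation spans a range of 2.7 kcal/mol between the lowest and the highest value of the barrier in electronic energy above the reactant at its lowest located minimum at ωB97M-V/def2-TZVP//B3LYP-D3(BJ)/def2-SVP in the gas phase in the series.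

B: And what spread does B3LYP-D3(BJ)/def2-SVP give on its own?

A: There the series spans a range of 1.6 kcal/mol between the lowest and the highest value of the barrier in electronic energy above the reactant at its lowest located minimum at B3LYP-D3(BJ)/def2-SVP in the gas phase in the series.

B: Does the reaction energy change from member to member?

A: In rising order of the reaction energy in electronic energy between the separate, relaxed molecules of the two sides at ωB97M-V/def2-TZVP//B3LYP-D3(BJ)/def2-SVP in the gas phase: the trimethylsiloxy member, -5.0 kcal/mol; the methyl member, -3.8 kcal/mol, and the acetyl member, -3.3 kcal/mol, and the methoxycarbonyl member, -3.0 kcal/mol, about the same.

B: What about the transition states themselves?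

A: For these structures, by bond order is meant the Wiberg bond order in the IAO basis, at B3LYP-D3(BJ)/def2-SVP. The transition state is central in all four members.

B: How far have the two bonds come on average?

A: On average the two forming and breaking bonds stand at 48% of their change in bond order at the transition state of the methyl member, and on average the two forming and breaking bonds stand at 48% of their change in bond order at the transition state of the acetyl member. For the other two, on average the two forming and breaking bonds stand at 47% of their change in bond order at the transition state of the methoxycarbonyl member, and on average the two forming and breaking bonds stand at 49% of their change in bond order at the transition state of the trimethylsiloxy member.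

B: What length does N5-C8 reach at the transition state?

A: In rising order of the length of N5-C8 at the transition state: the acetyl member, 2.08 Å, and the methoxycarbonyl member, 2.09 Å, about the same; the methyl member, 2.14 Å, and the trimethylsiloxy member, 2.15 Å, about the same.

B: And S4-C7?

A: In rising order of the length of S4-C7 at the transition state: the methoxycarbonyl member, 2.52 Å, and the acetyl member, 2.54 Å, about the same; the methyl member, 2.59 Å, and the trimethylsiloxy member, 2.62 Å, about the same.

B: How evenly do the two bonds change?

A: In rising order of the synchronicity at the transition state: the trimethylsiloxy member, 0.63, and the methyl member, 0.64, about the same; the acetyl member, 0.72, and the methoxycarbonyl member, 0.72, about the same.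

B: Within each transition state, which of the two bonds has moved further?

A: At the transition state of the methyl member, N5-C8 is less advanced than S4-C7, and at the transition state of the acetyl member, S4-C7 is further along than N5-C8. Likewise, at the transition state of the methoxycarbonyl member, N5-C8 is less advanced than S4-C7, and at the transition state of the trimethylsiloxy member, N5-C8 is less advanced than S4-C7.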